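Which groups sit on or next to the reacting atoms of the step drawn as `O=[C:1]1[CH:5]=[C:2](C2OCCO2)[CH2:9]1>>O=[C:1]=[CH:5][C:2](C1OCCO1)=[CH2:9]`?

As drawn, from left to right, this step is an electrocyclic ring opening of a cyclobutenone to a vinylketene.

In `O=[C:1]1[CH:5]=[C:2](C2OCCO2)[CH2:9]1` the four-membered ring runs through C1, C5, C2 and C9. C1 is a carbonyl carbon, double-bonded to oxygen and flanked by C5 and C9. C5 carries one hydrogen and a double bond to C2. C9 is a methylene group joining C2 to C1. The one substituent stands on C2: a five-membered ring of two oxygens and three carbons, attached through the carbon that lies between the two oxygens.

Which bonds change on the way to the product? C1-C9 breaks, and the four-membered ring opens. C1-C5 rises to a double bond. C2-C9 rises to a double bond. C5-C2 drops to a single bond.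

What stands at the two ends of the new chain? In `[CH2:9]=[C:2]([CH:5]=[C:1]=O)C1OCCO1` C1 lies between two double bonds, one to oxygen and one to C5. At the other end, C9 is a terminal methylene group on C2.

No structure was relaxed in a solvent model: each such model acts on the gas-phase geometries as they are; barriers are heights above the reactant at its lowest located minimum; the level is B3LYP-D3(BJ)/def2-SVP throughout, and the kind of energy is electronic. This step's barrier is 24.9 kcal/mol in the gas phase and 26.6 kcal/mol in a conductor-like polarizable continuum model of acetonitrile; the shift with the change of medium is +1.7 kcal/mol. Among the steps counted for the class, 919 in all, the median shift of the barrier is +1.4 kcal/mol; eight of ten lie between +0.4 kcal/mol and +2.1 kcal/mol; this step, itself counted, lies within that span. Where a further step of this class comes in, add 1.4 kcal/mol to the value in the gas phase, and the result estimates that step's barrier in the conductor-like model of acetonitrile, the margin being 1.0 kcal/mol (so far does the span reach from its median); that margin is on the change of medium alone; at 1.0 kcal/mol the margin is over half of the median's 1.4 kcal/mol: the rule says which way the barrier shifts rather than how far. With this step's own numbers the rule reads 24.9 kcal/mol plus 1.4 kcal/mol, or 26.3 kcal/mol, while the conductor-like model of acetonitrile gives 26.6 kcal/mol, a distance of 0.3 kcal/mol, inside the margin; the barrier in the gas phase, left as it is, lies 1.7 kcal/mol from the value computed in the conductor-like model of acetonitrile.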